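How high is the barrier for this ring with its nitrogen-nitrogen double bond, and what changes in it on the way to the products?

Look at the reaction as drawn, `COC(=O)O[C:5]1=[CH:9][C@H:7](c2ccccc2)[N:4]=[N:3][CH2:1]1>>COC(=O)O[C:5](/[CH:9]=[CH:7]/c1ccccc1)=[CH2:1].[N:4]#[N:3]`: a phenyl group sits on C7, and a methyl carbonate group sits on C5 through an oxygen atom. The step drawn here, read from left to right, is a retro-Diels-Alder loss of dinitrogen from a 3,6-dihydropyridazine to a diene. The reactant is a six-membered ring, and walking round it you meet C5, C9, C7, N4, N3 and C1. C5 and C9 share the ring's carbon-carbon double bond, while N3 and N4 share its nitrogen-nitrogen double bond. C9 bears one hydrogen. C7 bears one hydrogen beside the phenyl group, and it is the one stereocentre of the ring. C1 is a methylene group lying between N3 and C5. Each nitrogen has one ring carbon as a neighbour: N4 is bonded to C7, and N3 to C1.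

Now take the changes one at a time. C7-N4 breaks, and C1-N3 breaks. These two bonds are lost, and no bond forms between atoms that were apart in the reactant. N3-N4 gains a third bond, and the two nitrogens leave as dinitrogen. C7-C9 rises to a double bond, C5-C1 rises to a double bond, and C9-C5 drops to a single bond. The ring is gone, and what remains is an open-chain diene with a methylene end at C1, the methyl carbonate group on C5, and the phenyl group on C7, with C7-C9 drawn trans.

Both barriers are electronic energies in the gas phase, counted from the reactant at its lowest located minimum, on geometries from B3LYP-D3(BJ)/def2-SVP. Between M06-2X/def2-TZVP and ωB97M-V/def2-TZVP this step's barrier moves by +1.1 kcal/mol: from 10.6 kcal/mol to 11.7 kcal/mol. Eight of ten of the 326 steps of its class computed alike show a move between +0.9 kcal/mol and +1.5 kcal/mol, with a median of +1.1 kcal/mol: this step lies inside that span. In eight of ten or more of these steps the class's median, added to the barrier at M06-2X/def2-TZVP, gave the barrier at ωB97M-V/def2-TZVP to within 0.4 kcal/mol: on a next step of the class computed alike allow for that much. On this step itself 10.6 kcal/mol with the median added gives 11.7 kcal/mol, 0.0 kcal/mol from the 11.7 kcal/mol at ωB97M-V/def2-TZVP: within that allowance.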